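What happens to these two molecules on their way to the ring in `CC(C)(C)[C:7]#[N+:4][N-:6]C.CS[C:8]#[CH:9]>>CS[c:8]1[c:7](C(C)(C)C)[n:4][n:6](C)[cH:9]1`?

Good question, and the drawing alone takes us some of the way. Take the left-hand molecule. C7 carries a tert-butyl group and is joined by a triple bond to N4, which bears the formal plus charge. N4 is joined to N6, which bears the formal minus charge and a methyl group. In the other molecule, C8 carries a sulfur atom with its methyl group, and C9, at the other end of the triple bond, carries a hydrogen. These two molecules are the two partners.

Now read the right-hand side. The molecule there has a five-membered ring, and the formal charges are gone. Walk round it by the labels: N4 is bonded to N6, N6 to C9, C9 to C8, C8 to C7, and C7 back to N4. The tert-butyl group stays on C7, the methyl group on N6, the sulfur on C8 and the hydrogen on C9. Comparing the two sides, two bonds form, C7-C8 and N6-C9. C7-N4 and C8-C9 are drawn triple on the left, and on the right each stands as a ring bond.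

As drawn, from left to right, this step is a 1,3-dipolar cycloaddition of a nitrile imine to an alkyne.

To read the numbers on C7-C8 and N6-C9, you need two conventions. Energies are given in electronic energy at B3LYP-D3(BJ)/def2-SVP in the gas phase and a barrier is counted from the complex of the two partners, unless something else is named. Charges are IAO charges and bond orders are Wiberg bond orders in the IAO basis.

Now follow the path from the reactant end. Where does the transition state lie? The transition state is reached at 20% of the stretch of the path in which the bonds change. How high is it? The climb comes out as a 6.4 kcal/mol barrier in electronic energy above the complex of the two partners at B3LYP-D3(BJ)/def2-SVP in the gas phase, with an 8.2 kcal/mol barrier in electronic energy above the complex of the two partners at ωB97M-V/def2-TZVP//B3LYP-D3(BJ)/def2-SVP in the gas phase beside it. Is this transition state early or late? Early or late is judged here by the bond orders: on average the two forming bonds have come 15% of their way at the transition state (early under 40%, late over 60%), which makes it early; the place on the way, in per cent of the stretch, is a second measure. The path has a single stage.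

Now put your finger on C7 and C8, then on N6 and C9. 25% of the way along the stretch of the path in which the bonds change, the electronic energy at B3LYP-D3(BJ)/def2-SVP in the gas phase lies 6.2 kcal/mol above the complex of the two partners; C7-C8 measures 2.44 Å (bond order 0.23), N6-C9 measures 2.23 Å (0.28). Move along the stretch and look at the same atom pairs, C7 with C8 and N6 with C9. 74% of the way along that stretch, the energy lies at -54.6 kcal/mol; C7-C8 measures 1.78 Å (bond order 0.95), N6-C9 measures 1.54 Å (1.02). At 74% of that stretch the path is not yet at its end: the energy there lies 50.0 kcal/mol above the minimum at the product end of the path. For the step as drawn, the calculation gives a reaction energy of -104.6 kcal/mol in electronic energy between the minima at the two ends of the path at B3LYP-D3(BJ)/def2-SVP in the gas phase.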